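At the reactant end of the path, before any bond has started to change, the step stands as drawn: `C[C:5]1=[CH:7][C@H:1]2[C:4](=O)[O:9][C@@H:10]1[CH:3]=[C:11]2c1ccccn1>>C[c:5]1[cH:7][cH:1][c:11](-c2ccccn2)[cH:3][cH:10]1.O=[C:4]=[O:9]`. The step drawn here, read from left to right, is a retro-Diels-Alder loss of carbon dioxide from the bicyclic adduct of a 2-pyrone and an alkyne.

What is the reactant made of? Its two bridgehead carbons are C1 and C10, each carrying one hydrogen, and three bridges of two atoms each join them. One bridge runs through C7 and C5, which share a double bond. A second runs through C11 and C3, which also share a double bond. The third runs through C4 and O9: C4 is a carbonyl carbon bonded to C1, and O9 is the ester oxygen bonded to C10. The two carbon bridges and the bridgeheads make up a six-membered carbon ring, C1, C7, C5, C10, C3 and C11.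

Which groups sit on or next to the reacting atoms? C1 and C10 bear only their hydrogens. C5, the neighbour of C10, bears a methyl group, and C7 bears a hydrogen. C11, the neighbour of C1, bears a pyridine ring, attached through the carbon next to the ring nitrogen, and C3 bears a hydrogen. C5 and C11 lie three ring bonds apart, whichever way round the carbon ring one counts.

Which bonds must go? Two bonds break, C1-C4 and C10-O9, and no bond forms between atoms that were unbonded. The ester bridge leaves as carbon dioxide, `O=[C:4]=[O:9]`. C4 keeps its carbonyl oxygen and stays bonded to O9, and O9-C4 rises to a double bond.

What stays behind? The six carbons of the ring stay joined in the same order and become the benzene ring of `C[c:5]1[cH:7][cH:1][c:11](-c2ccccn2)[cH:3][cH:10]1`, with the methyl group on C5 and the pyridine ring on C11. C1, C3, C7 and C10 each keep their hydrogen, and no hydrogen moves. The four ring bonds C1-C7, C1-C11, C5-C10 and C10-C3, drawn single in the reactant, gain double-bond character. C7-C5 and C11-C3, drawn double in the reactant, are now bonds of that same benzene ring.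

At B3LYP-D3(BJ)/def2-SVP in the gas phase: electronic energies, counted from the minimum at the reactant end of the path; a bond's progress is the share made of its change in Wiberg bond order between the path's two ends. This step's barrier is 14.3 kcal/mol and its reaction energy -50.6 kcal/mol. At the saddle point C1-C4 measures 1.71 Å (bond order 0.69) and C10-O9 measures 1.95 Å (bond order 0.44). At the saddle point the two breaking bonds have come 37% of their way on the mean; its class, 372 steps computed alike, has a median of 39%, with eight of ten from 36% to 41%: this step lies at the lower edge of that span, within a point of its end. These steps split at their median reaction energy, -53.4 kcal/mol: the more downhill half has its saddle points at a median of 39%, the other half at 39%: within a point of each other: in this class the two halves do not part; this step is of the less downhill half. Three classes, computed alike and ordered by their median reaction energies, each with that median and, behind it, the median of how far the bonds have come at its saddle points: this step's own class, 372 steps: -53.4 kcal/mol, 39%; 170 steps of the kind a loss of carbon dioxide from a beta-lactone ([2+2] cycloreversion to an alkene): -14.9 kcal/mol, 59%; 35 steps of the kind a [2+2] cycloreversion of a cyclobutanone to a ketene and an alkene: +22.7 kcal/mol, 52%. Over the steps of this step's class the bond in C1-C4's place is the further along at the saddle point in 0 of every 100, the one in C10-O9's place in 83; in 17 the two are level or no call can be made; in this step C10-O9 is the further along. A next step of this step's class has 3 points to allow for around the class's median: eight of ten or more of its steps keep within that.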